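Start with what you can read off the drawing: `CC(=O)[C@@H:1]([O:7][C:5](C)=[O:9])[CH2:6]c1ccccc1>>C[C:5]([OH:9])=[O:7].CC(=O)/[CH:1]=[CH:6]/c1ccccc1`. On C1 you find a ketone group and the ester oxygen O7, and on its neighbour C6 you find a phenyl ring and the hydrogen H6. O7 is bonded to C5, and C5 carries the carbonyl oxygen O9. As drawn, from left to right, this step is an ester pyrolysis (syn elimination of an acid from a carboxylic or carbonic ester). Which bonds must change? H6-O9 forms, while H6-C6 and C1-O7 break. C6-C1 rises to a double bond, O7-C5 rises to a double bond, and C5-O9 drops to a single bond. Now trace H6, O9, C5, O7, C1 and C6 with your finger, and you have the ring of six atoms that the reacting atoms form at the transition state.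

What would you predict from these groups alone? The forecaster reasoned that the ketone group on C1 would weaken C1-O7. It expected the phenyl ring on C6 to stabilise cationic character developing there, a mistaken premise, since in an ester pyrolysis that character develops at C1, while C6 gives up a proton. The forecaster concluded that both groups should lower the barrier below that of a plain alkyl ester. It also argued that C1-O7 should loosen ahead of H6-C6. The path should run through a single saddle in one continuous stage, and the transition state should lie roughly midway.

Now you can walk along the path. Energies are given in electronic energy at B3LYP-D3(BJ)/def2-SVP in the gas phase, unless something else is named, and a barrier is counted from the minimum at the reactant end of the path. Note also that the bond orders are of Wiberg's kind, in the IAO basis. Keep your eye on the bonds at H6 and on C1-O7. At 4% of the stretch of the path in which the bonds change the electronic energy at B3LYP-D3(BJ)/def2-SVP in the gas phase is 20.1 kcal/mol above the minimum at the reactant end of the path, with H6-O9 at 1.82 Å (bond order 0.04), H6-C6 at 1.09 Å (0.86), C1-O7 at 1.58 Å (0.83).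

Where does the transition state lie? The transition state comes at 52% of the stretch of the path in which the bonds change. Look at H6 and C1-O7 once more at that point. At 52% of the stretch of the path in which the bonds change the electronic energy at B3LYP-D3(BJ)/def2-SVP in the gas phase is 42.0 kcal/mol above the minimum at the reactant end of the path, with H6-O9 at 1.34 Å (bond order 0.34), H6-C6 at 1.29 Å (0.47), C1-O7 at 1.95 Å (0.40). At 52% of that stretch the path is not yet at its end: the energy there lies 40.4 kcal/mol above the minimum at the product end of the path. The calculation gives a reaction energy in electronic energy between the minima at the two ends of the path at B3LYP-D3(BJ)/def2-SVP in the gas phase that comes to 1.6 kcal/mol.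

How high is the barrier? You get a 47.3 kcal/mol barrier in electronic energy above the minimum at the reactant end of the path at ωB97M-V/def2-TZVP//B3LYP-D3(BJ)/def2-SVP in the gas phase. The path itself carries a 42.0 kcal/mol barrier in electronic energy above the minimum at the reactant end of the path at B3LYP-D3(BJ)/def2-SVP in the gas phase. The blind forecast of 36.0 kcal/mol for the barrier in electronic energy above the minimum at the reactant end of the path at B3LYP-D3(BJ)/def2-SVP in the gas phase was 6.0 kcal/mol too low.

As for the place of the saddle on the path, the blind forecast that the transition state would be central holds: judged by how far the bond changes have come at the transition state, 49% on average (under 40% early, over 60% late), the transition state is central; the per cent of the stretch says where it lies on the way, which is another measure.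

Do the bonds change together or one after the other? C1-O7 is half changed at 50% of the stretch of the path in which the bonds change, H6-C6 is half changed at 53% of that stretch, and H6-O9 is half changed at 55% of that stretch. Concerning the sequence, the blind forecast that C1-O7 would change before H6-C6 along the path stays open: the calculation does not settle it. The forecast that the path would run in one stage holds: the path runs in one stage.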